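This case begins at sulfur. In `CC[S@:4](=O)CC(=O)OC`, S4 carries an ethyl group, a doubly bonded oxygen and a methylene group, and that methylene group leads on to the ester group, which ends in a methoxy group. In `C[C:3](=[O:5])[O:6][OH:2]`, C3 carries a methyl group and the doubly bonded O5, and it is singly bonded to O6; O6 is joined to O2, and O2 carries H2. The reaction as drawn runs `CC[S@:4](=O)CC(=O)OC.C[C:3](=[O:5])[O:6][OH:2]>>CC[S@:4](=O)(CC(=O)OC)=[O:2].C[C:3]([OH:5])=[O:6]`. As drawn, from left to right, this step is an oxidation of a sulfoxide to a sulfone by a peracid.

Reading the two sides against each other, S4-O2 forms and O2-O6 breaks, so O2 passes from the peracid to sulfur. O2-H2 also breaks and H2-O5 forms, so H2 ends on O5. In the same step C3-O5 drops to a single bond and O6-C3 rises to a double bond. S4 in `CC[S:4](=O)(=[O:2])CC(=O)OC` keeps its ethyl group, its methylene group and its original oxygen, and it carries O2 as well. What the drawing leaves open is the course of these changes along the path.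

What follows is electronic energy at B3LYP-D3(BJ)/def2-SVP in the gas phase wherever nothing else is named, with each barrier counted from the complex of the two partners. The bond orders are of Wiberg's kind, in the IAO basis. O2 is the atom shared by S4-O2, O2-H2 and O2-O6, and H2-O5 is the fourth bond to read beside them. In the calculation, at 3% of the stretch of the path in which the bonds change the electronic energy at B3LYP-D3(BJ)/def2-SVP in the gas phase is 8.3 kcal/mol above the complex of the two partners, with S4-O2 at 2.44 Å (bond order 0.08), H2-O5 at 1.76 Å (0.10), O2-H2 at 0.99 Å (0.75), O2-O6 at 1.46 Å (0.90).

Where does the transition state lie? The transition state comes at 40% of the stretch of the path in which the bonds change. For this saddle point the calculation finds a 14.9 kcal/mol barrier in electronic energy above the complex of the two partners at B3LYP-D3(BJ)/def2-SVP in the gas phase. Beside it stands a 23.1 kcal/mol barrier in electronic energy above the complex of the two partners at ωB97M-V/def2-TZVP//B3LYP-D3(BJ)/def2-SVP in the gas phase. How far have the bond changes come there? Judged by how far the bond changes have come at the transition state, 25% on average (under 40% early, over 60% late), the transition state is early; the per cent of the stretch says where it lies on the way, which is another measure. Among the bonds at O2, which has come further at the transition state? At the transition state, O2-O6 is further along than S4-O2, and at the transition state, O2-H2 is less advanced than O2-O6. At the transition state, S4-O2 is further along than O2-H2.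

Do the bonds change together or one after the other? Along the path O2-O6 changes before S4-O2, and along the path O2-O6 changes before O2-H2. Along the path H2-O5 lags behind O2-O6, and along the path H2-O5 and O2-H2 change together. At which points do O2-O6 and S4-O2 reach the middle of their change? O2-O6 reaches half of its change at 43% of the stretch of the path in which the bonds change, and S4-O2 reaches half of its change at 61% of that stretch. For the two bonds to H2, H2-O5 reaches half of its change at 84% of that stretch, and O2-H2 reaches half of its change at 85% of that stretch. The path has a single stage.

O2 is again the atom to read, now with S4 and H2 beside it. Next, at 98% of the stretch of the path in which the bonds change the electronic energy at B3LYP-D3(BJ)/def2-SVP in the gas phase is 26.2 kcal/mol below the complex of the two partners, with S4-O2 at 1.65 Å (bond order 0.99), H2-O5 at 1.02 Å (0.68), O2-H2 at 1.57 Å (0.18), O2-O6 at 2.28 Å (0.03). At 98% of that stretch the path is not yet at its end: the energy there lies 37.8 kcal/mol above the minimum at the product end of the path. The calculation assigns the step a reaction energy of -64.0 kcal/mol in electronic energy between the minima at the two ends of the path at B3LYP-D3(BJ)/def2-SVP in the gas phase. Oxidised sulfur needs a larger basis than def2-SVP. This step's reaction energy is better taken from ωB97M-V/def2-TZVP, which on the same geometries gives -78.3 kcal/mol.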